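Student: In `C=C(N)/C(N)=C\C` going to `C/C=C(/N)C[C-]=[NH2+]`, what actually moves, and how does the path look from one end to the other?

Tutor: Let us begin with what the drawing tells us. With labels the reaction is `C/C=[C:5](/N)[C:4](=[CH2:2])[NH2:7]>>C/C=[C:5](/N)[CH2:2][C-:4]=[NH2+:7]`. C5 is an alkene carbon that carries an amino group and is double-bonded to a carbon bearing a methyl group. Its third neighbour is C4. C4 in turn carries the amino nitrogen N7 and is double-bonded to the terminal methylene carbon C2. So the reactant is a chain in which two amino-substituted alkene units are joined through C5-C4.

Now read the product. C5 keeps its amino group and its double bond to the methyl-bearing carbon, but its third neighbour is now C2. C2 is still a methylene carbon and sits between C5 and C4. C4 is left with two neighbours, C2 and N7, and is drawn with a negative formal charge, next to a positive one on N7. From this the list of changes can be read off. C5-C2 forms. C5-C4 breaks. C4-C2 drops to a single bond. C4-N7 rises to a double bond. The substituted alkenyl group on C5 therefore shifts from C4 to the neighbouring C2, and C5, C4 and C2 form a three-membered ring at the transition state, with C4-N7 outside it.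

That leaves three questions. How far apart are the atoms, and what is the energy, as we walk along the path? Do C5-C2 and C5-C4 change together or one after the other? How high is the top?

Two conventions are needed for this. For the energies, the level is B3LYP-D3(BJ)/def2-SVP in the gas phase and the energies are given in electronic energy, unless something else is named; a barrier is counted from the minimum at the reactant end of the path. For the bonds, the bond orders are of Wiberg's kind, in the IAO basis.

Look now at the triangle on the way up, and watch both distances from C5: at 26% of the stretch of the path in which the bonds change the electronic energy at B3LYP-D3(BJ)/def2-SVP in the gas phase is 61.7 kcal/mol above the minimum at the reactant end of the path, with C5-C2 at 1.93 Å (bond order 0.30), C5-C4 at 1.59 Å (0.85).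

On the question of sequence, along the path C5-C2 changes before C5-C4.

Where is the top along this stretch? In the computed path the transition state lies at 43% of the stretch of the path in which the bonds change. The climb to that point comes out as a barrier of 68.7 kcal/mol in electronic energy above the minimum at the reactant end of the path at B3LYP-D3(BJ)/def2-SVP in the gas phase. A single-point energy on the same geometries yields a barrier of 68.5 kcal/mol in electronic energy above the minimum at the reactant end of the path at ωB97M-V/def2-TZVP//B3LYP-D3(BJ)/def2-SVP in the gas phase.

What remains is the product end. The thing to look at there is how C5 stands toward its old partner C4 and its new partner C2, and what energy goes with that arrangement: at 98% of the stretch of the path in which the bonds change the electronic energy at B3LYP-D3(BJ)/def2-SVP in the gas phase is 42.9 kcal/mol above the minimum at the reactant end of the path, with C5-C2 at 1.52 Å (bond order 0.95), C5-C4 at 2.22 Å (0.08).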